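Question: for the fragmentation `N[C:3](N)([NH:1][CH3:4])[CH2:2]O>>N[C-:3](N)[NH+:1]=[CH2:4].O[CH3:2]`, how high is the barrier, and how does that number depend on the level of theory applied to the optimised geometries?

Answer. Begin with the bonds. C3-C2 breaks, C4-H4 breaks, and C2-H4 forms. In the reactant `N[C:3](N)([NH:1][CH3:4])[CH2:2]O`, C3 carries two amino groups, the nitrogen N1 and the hydroxymethyl carbon C2. N1 in turn carries the methyl carbon C4, and H4 is one of the hydrogens on C4. The hydrogen therefore travels from the methyl group to the carbon that is leaving, and C2 departs with its hydroxyl group as methanol, `[CH3:2]O`. What remains is `N[C-:3](N)[NH+:1]=[CH2:4]`, drawn with a double bond between N1 and C4, a positive formal charge on N1 and a negative formal charge on C3. The atoms involved are C3, N1, C4, H4 and C2, and at the saddle point these reacting atoms form a ring of five atoms.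

The saddle point and the minima on both sides of it were optimised at one level, and each further level is a single point on those geometries. Two things are open. What does the climb to the saddle point cost, and what does the reaction itself cost? How does each number move when the level is changed?

For the energies, the level is B3LYP-D3(BJ)/def2-SVP in the gas phase and the energies are given in electronic energy, unless something else is named; a barrier is counted from the minimum at the reactant end of the path. For the climb, the calculation gives that on the geometries optimised at B3LYP-D3(BJ)/def2-SVP, the saddle point's and those of the minima on both sides, the barrier in electronic energy above the minimum at the reactant end of the path in the gas phase comes to 73.3 kcal/mol at M06-2X/def2-TZVP, 73.2 kcal/mol at ωB97M-V/def2-TZVP and 63.4 kcal/mol at B3LYP-D3(BJ)/def2-SVP.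

The reaction energies come next. At the geometry's own level the calculation gives a reaction energy of 40.9 kcal/mol in electronic energy between the minima at the two ends of the path at B3LYP-D3(BJ)/def2-SVP in the gas phase. The next functional gives a reaction energy of 47.9 kcal/mol in electronic energy between the minima at the two ends of the path at M06-2X/def2-TZVP//B3LYP-D3(BJ)/def2-SVP in the gas phase. The third level gives a reaction energy of 50.0 kcal/mol in electronic energy between the minima at the two ends of the path at ωB97M-V/def2-TZVP//B3LYP-D3(BJ)/def2-SVP in the gas phase.

Now the shifts of the barrier against the geometry's own level, in the same order. According to the calculation, going from B3LYP-D3(BJ)/def2-SVP to M06-2X/def2-TZVP//B3LYP-D3(BJ)/def2-SVP, in electronic energy in the gas phase, raises the barrier, counted from the minimum at the reactant end of the path, by 9.9 kcal/mol. Likewise, going from B3LYP-D3(BJ)/def2-SVP to ωB97M-V/def2-TZVP//B3LYP-D3(BJ)/def2-SVP, in electronic energy in the gas phase, raises the barrier, counted from the minimum at the reactant end of the path, by 9.7 kcal/mol.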